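Methoxy member: `C[C:2]#[N+:6][O-:4].CO/[CH:7]=[CH:9]/[N+](=O)[O-]>>CO[C@H:7]1[O:4][N:6]=[C:2](C)[C@@H:9]1[N+](=O)[O-]`

Ethyl member: `C[C:2]#[N+:6][O-:4].CC/[CH:7]=[CH:9]/[N+](=O)[O-]>>CC[C@@H:7]1[O:4][N:6]=[C:2](C)[C@H:9]1[N+](=O)[O-]`

Taken from left to right as drawn, the one reaction is a 1,3-dipolar cycloaddition of a nitrile oxide to an alkene and so is the other.

Common to both: the left-hand side holds the same nitrile oxide, with a methyl group on C2, a triple bond between C2 and N6, and O4 on N6. Its partner is an alkene with a double bond between C7 and C9 and a nitro group on C9. The right-hand side of each reaction is a single molecule built on a five-membered ring of C2, N6, O4, C7 and C9. Two bonds form, in both reactions alike: C2-C9 and O4-C7. C9-C7 drops to a single bond. C2-N6 is drawn as a double bond on the right-hand side. The formal charges on N6 and O4 are gone, and C7 and C9 are now stereocentres.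

The one group changed is the one on C7: a methoxy group in the methoxy member, an ethyl group in the ethyl member. On both sides it sits directly on an atom whose bonds change. On the right-hand side, C7 is a ring carbon bonded to O4 and C9. In the methoxy member, the group's oxygen is the atom attached to C7, which then carries two oxygens. In the ethyl member, a methylene carbon is attached there.

Two reaction energies within 1.0 kcal/mol of each other are too close to call; otherwise the more negative one is named as the lower; both reaction energies are defined alike: the difference between the separate, relaxed molecules of the two sides, with the left-hand side subtracted; the four numbers rest on the structures optimised at B3LYP-D3(BJ)/def2-SVP, on which the harmonic frequencies are computed at the same level; what is compared throughout is the reaction energy at B3LYP-D3(BJ)/def2-SVP in the gas phase; in the free energies the temperature is 298.15 K and each molecule is an ideal gas at 1 atm; both reactions join two molecules into one; the entropy lost with the free motion of two molecules enters only the free energy, with a plus sign.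

For the reaction energy in electronic energy the calculation returns -40.5 kcal/mol for the methoxy member and -41.9 kcal/mol for the ethyl member; the difference comes to 1.4 kcal/mol, and the lower value belongs to the ethyl member.

Taken in free energy, the reaction energy is -24.9 kcal/mol in the methoxy member's case and -25.5 kcal/mol in the ethyl member's; the two differ by 0.6 kcal/mol: too close to call.

The ethyl member's reaction energy less the methoxy member's equals the energy of an exchange on paper, in which the ethyl member's reaction runs forwards and the methoxy member's backwards.

On going from electronic energy to free energy the reaction energy of the methoxy member shifts by +15.6 kcal/mol, the one of the ethyl member by +16.4 kcal/mol: the difference goes from -1.4 kcal/mol to -0.6 kcal/mol, a change of 0.8 kcal/mol.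

In this class, where 865 pairs of 961 reactions are counted, 0.5 kcal/mol is the median size of a difference's change, 17.2 kcal/mol that of a reaction energy's shift; in eight pairs out of ten the change is 1.0 kcal/mol or less; for the 624 pairs that can be ranked in electronic energy, the ranking in free energy is the same in 553, reversed in none and too close to call in 71; this pair is part of that count.

Given a further pair from this class, carry the difference in electronic energy over unchanged; eight times out of ten the difference in free energy lies within 1.0 kcal/mol of that; in 553 of the 624 ranked pairs the lower member stays the same; the 0.5 kcal/mol of a difference compares with 17.2 kcal/mol for a reaction energy on its own: at least double; the accuracy of the harmonic treatment is not what these counts test.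

In this pair the difference changes by 0.8 kcal/mol, within the rule's 1.0 kcal/mol; and a ranking is possible in electronic energy (the ethyl member lower) but not in free energy.

How often such an estimate holds was counted on some computed cases of the class; for further cases it may hold less often.

On the same geometries the more reliable ωB97M-V/def2-TZVP gives electronic reaction energies of -47.9 kcal/mol for the methoxy member and -47.7 kcal/mol for the ethyl member. By those values the two reaction energies are too close to rank.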